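Student: If I see only the two drawn molecules, how close can I get to the barrier and to the look of the transition state?

Tutor: Let us follow somebody who tried just that. On seeing the structures, the forecaster thought of a cycloaddition in which a linear three-atom unit adds across the chlorine-bearing double bond of the six-membered ring. The forecaster reasoned that this double bond, with a carbonyl group on either side, would be poor in electrons. It reasoned that the filled orbital of the three-atom unit should therefore give into the empty orbital of the ring. The forecaster mistook the carbon end for the stronger giver, which in a nitrile oxide like this one is the oxygen end, and so expected the carbon's new bond to be the shorter of the two at the saddle point. The forecaster argued that such a pairing should keep the barrier down for a reaction of this class, and that the chlorine and the loss of conjugation in the ring would add something back. The forecaster also assumed a strong release of energy, since two pi bonds would be traded for two sigma bonds. From this it inferred that the transition state should come early, with both new bonds still long.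

Now the molecules themselves. In the naming used from here on, partner A is `C[C:4]#[N+:2][O-:1]`, which bears O1, N2 and C4, and partner B is `O=C1C=CC(=O)[C:7](Cl)=[CH:8]1`, which bears C7 and C8. As drawn, C4-C7 forms and O1-C8 forms, so a five-membered ring closes and is fused to the six-membered ring. C4-N2 drops to a double bond, and C7-C8 drops to a single bond. The chlorine stays on C7, and C8 keeps its hydrogen. The whole step is `C[C:4]#[N+:2][O-:1].O=C1C=CC(=O)[CH:8]=[C:7]1Cl>>C[C:4]1=[N:2][O:1][C@H:8]2C(=O)C=CC(=O)[C@@:7]12Cl`.

What does the saddle point look like? Take the carbon-carbon contact. The optimised structure has C4-C7 measuring 2.13 Å at the transition state, against C4-C7 measuring 1.52 Å at the product end of the path. On this distance, the blind forecast of 2.15 Å for C4-C7 at the transition state was 0.02 Å too long, which counts as a hit. Next the contact from oxygen to carbon. Here the geometry shows O1-C8 measuring 2.16 Å, and the path ends with O1-C8 measuring 1.44 Å at the product end of the path. The blind forecast of 2.40 Å for O1-C8 at the transition state was 0.24 Å too long.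

Lengths tell only part of it, and bond orders tell how far each bond has come. A word on definitions: bond orders are Wiberg bond orders in the IAO basis and charges are IAO charges, at B3LYP-D3(BJ)/def2-SVP. By that count, C4-C7 stands at 35% of its change in bond order at the transition state, and O1-C8 stands at 31% of its change in bond order. Put side by side, the bond order of C4-C7 at the transition state, 0.34, and that of O1-C8, 0.29, are about the same. The calculation also finds a synchronicity of 0.94 at the transition state, and along the path the bonds change in one stage. For the pair as a whole, on average the two forming bonds stand at 33% of their change in bond order at the transition state. Regarding the position of the saddle point on the path, the blind forecast that the transition state would be early holds: this is an early transition state.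

The orbitals can be looked at too. Between the two possible pairings, the gap from the HOMO of partner A to the LUMO of partner B at B3LYP-D3(BJ)/def2-SVP, 3.0 eV, is smaller than the gap from the HOMO of partner B to the LUMO of partner A at B3LYP-D3(BJ)/def2-SVP, 8.5 eV. Electron density moves along with that: partner A has given up 0.11 e of charge at the transition state.

That leaves the energies, and they need a convention: barriers are counted from the separated molecules; unless something else is named they are given in electronic energy, in the gas phase, at ωB97M-V/def2-TZVP//B3LYP-D3(BJ)/def2-SVP. Bending the two molecules into their shapes at the saddle point has a price, and the electronic distortion energy of partner B at B3LYP-D3(BJ)/def2-SVP in the gas phase, 7.9 kcal/mol, is smaller than that of partner A, 22.4 kcal/mol. Set against that price is an electronic interaction energy of -24.4 kcal/mol between the two distorted partners at the transition state at B3LYP-D3(BJ)/def2-SVP in the gas phase. For the step from one side to the other, the computed result is a reaction energy of -38.5 kcal/mol in electronic energy between the separate, relaxed molecules of the two sides at ωB97M-V/def2-TZVP//B3LYP-D3(BJ)/def2-SVP in the gas phase. At the level of the geometry the climb comes out as a 5.8 kcal/mol barrier in electronic energy above the separated molecules at B3LYP-D3(BJ)/def2-SVP in the gas phase. With the energy refined, the molecules face a 10.4 kcal/mol barrier in electronic energy above the separated molecules at ωB97M-V/def2-TZVP//B3LYP-D3(BJ)/def2-SVP in the gas phase. As to this height, the blind forecast of 12.0 kcal/mol for the barrier in electronic energy above the separated molecules at ωB97M-V/def2-TZVP//B3LYP-D3(BJ)/def2-SVP in the gas phase was 1.6 kcal/mol too high, which counts as a hit.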